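`C[C:2]#[CH:7].C[S:1][OH:5]`

What does putting a pentafluorophenyl group in place of the methyl group on C2 do to the addition of `C[S:1][OH:5]` across the alkyne, when `[CH:7]#[C:2]C` becomes `C#Cc1c(F)c(F)c(F)c(F)c1F`?

C7-H5 and C2-S1 have to form and O5-H5 has to break, as the step drawn for the methyl member shows: `C[C:2]#[CH:7].C[S:1][OH:5]>>C[C:2](=[CH2:7])[S@:1](C)=[O:5]`. H5 passes from O5 to C7, S1 attaches to C2, and O5 stays on S1 in the product `[CH2:7]=[C:2](C)[S@:1](C)=[O:5]`. The group that is changed stands on C2, an atom that gains a bond, and C7 is the neighbour of C2. How high is the barrier in each member? What differs between the two transition states, and what goes with the barrier in this pair?

Unless something else is named, an energy here is an electronic energy at ωB97M-V/def2-TZVP on geometries from B3LYP-D3(BJ)/def2-SVP in the gas phase, and a barrier is counted from the separated molecules. In the calculation, going from the pentafluorophenyl member to the methyl member raises the barrier in electronic energy above the separated molecules at ωB97M-V/def2-TZVP//B3LYP-D3(BJ)/def2-SVP in the gas phase by 1.2 kcal/mol, from 12.6 kcal/mol to 13.8 kcal/mol. For comparison, the barrier in electronic energy above the separated molecules at B3LYP-D3(BJ)/def2-SVP in the gas phase for the pentafluorophenyl member, 5.7 kcal/mol, is lower than that for the methyl member, 8.0 kcal/mol. For the product side, the computed result is that the reaction energy in electronic energy between the separate, relaxed molecules of the two sides at ωB97M-V/def2-TZVP//B3LYP-D3(BJ)/def2-SVP in the gas phase for the methyl member, -30.0 kcal/mol, is higher than that for the pentafluorophenyl member, -31.2 kcal/mol.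

Now the two transition states, bond by bond. The bond orders are of Wiberg's kind, in the IAO basis and the charges are IAO charges, at B3LYP-D3(BJ)/def2-SVP. The bond to ask about is C2-S1, on the carbon that carries the changed group. How long is it in each member? Between the optimised structures, C2-S1 at the transition state of the methyl member, 2.39 Å, is shorter than that bond at the transition state of the pentafluorophenyl member, 2.43 Å. What of C7-H5 and O5-H5, the two bonds of the travelling hydrogen, and of the charges on S1, O5 and H5? Here the two members are about the same in the C7-H5 distance, the O5-H5 distance, the charge on S1, the charge on O5 and the charge on H5, all at the transition state. How evenly do these two bonds of H5 change within each member? O5-H5 and C7-H5 are about equally far along at the transition state of the pentafluorophenyl member, and at the transition state of the methyl member, O5-H5 and C7-H5 are about equally far along. Where does the saddle point stand on the path? The transition state is central in both members.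

That leaves the alkyne carbons. C7 takes up H5, and it lies one bond from C2, the carbon with the changed group. What charge does C7 carry in each member? The charge on C7 at the transition state of the methyl member, -0.36 e, is more negative than that at the transition state of the pentafluorophenyl member, -0.31 e. For C2, the calculation has C2 with a charge of -0.01 e at the transition state of the methyl member beside C2 with a charge of -0.03 e at the transition state of the pentafluorophenyl member. Does the charge on C7 at the transition state go along with the barrier here?

In this pair the lower barrier in electronic energy above the separated molecules at ωB97M-V/def2-TZVP//B3LYP-D3(BJ)/def2-SVP in the gas phase goes with the less negative charge on C7 at the transition state.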